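The bonds to be made and broken in `C[C:4](=[CH:8][CH-:6][N+:5](c1ccc([N+](=O)[O-])cc1)=[CH2:9])[CH3:7]>>C[C:4](/[CH:8]=[CH:6]\[N:5](c1ccc([N+](=O)[O-])cc1)[CH3:9])=[CH2:7]` are H7-C9, which forms, and H7-C7, which breaks. The step drawn here, read from left to right, is a [1,6] shift of hydrogen from a methyl group, cis to the dipole on the far carbon of the vinyl group, to the methylene end of a vinyl azomethine ylide, giving an N-methyl-1-aminodiene. The reactant, neutral overall, is drawn with a positive formal charge on N5 and a negative formal charge on C6, the two centres of the ylide's dipole. N5 carries a para-nitrophenyl group and is joined by a double bond to C9, the methylene end, a carbon with two hydrogens. C6 and C8 each hold one hydrogen. C4 and C8 share the double bond of the vinyl group. C4 carries two methyl groups, and C7, the carbon of one of them, holds H7 among its three hydrogens. C7 and C9 are the two ends of the six-atom chain C7, C4, C8, C6, N5, C9. The product is an isomer of the reactant, an open-chain aminodiene. C7 has lost H7 and is a methylene carbon with two hydrogens, and C7-C4 rises to a double bond. C4-C8 drops to a single bond. C8-C6 rises to a double bond, drawn with C4 and N5 cis across it. N5-C9 drops to a single bond. C9 holds the former H7 among its three hydrogens and is a methyl carbon on N5. N5 and C6 are formally uncharged on the product side, N5 as an amine nitrogen. The diene consists of the double bonds C7-C4 and C8-C6, joined by C4-C8, with N5 on C6 at one end. In this class one molecule becomes another; a reaction energy here is the product side's energy less the reactant side's, taken between the reactant and the product, each at its lowest located minimum; a single level serves throughout, B3LYP-D3(BJ)/def2-SVP in the gas phase, for geometries and harmonic frequencies too. This step has an electronic reaction energy of -28.4 kcal/mol; with zero-point energy it stands at -26.4 kcal/mol: a correction of +2.0 kcal/mol. Zero-point energy is what vibrations hold even at absolute zero, and the correction is its change from the reactant side to the product side; as many molecules leave as entered, and what changes is how stiff the vibrations are. Over all 17,607 computed steps in which one molecule becomes another, whatever their class, none larger than 26 non-hydrogen atoms, the median of the corrections is 0.0 kcal/mol and four in five fall between -0.9 kcal/mol and +1.9 kcal/mol; where no class is known, the rule by the count of molecules adds nothing to the electronic reaction energy; keep a margin of 1.9 kcal/mol. Taken by itself, this class has 127 counted steps with a median correction of +1.0 kcal/mol, and +0.6 kcal/mol to +1.6 kcal/mol holds four in five; the step told here stands over that range. For a further step of the class: add 1.0 kcal/mol to its electronic reaction energy to obtain the one with zero-point energy; margin 0.6 kcal/mol, that range's farthest reach from its median, which covers at least four in five of the counted steps; the margins told here describe the correction's spread, not the reaction energy's accuracy; this class's margin exceeds half of its median correction (0.6 kcal/mol against 1.0 kcal/mol): four in five counted steps are corrected the same way, by anything from +0.6 kcal/mol to +1.6 kcal/mol, so the class's rule gives the sign rather than the amount. This step by the count of molecules: -28.4 kcal/mol unchanged, against -26.4 kcal/mol from the calculation, a gap of 2.0 kcal/mol, outside the count's margin of 1.9 kcal/mol. The class's rule, worked likewise: -28.4 kcal/mol plus 1.0 kcal/mol gives -27.4 kcal/mol, and that lies 1.0 kcal/mol from the computed -26.4 kcal/mol, outside the class's margin of 0.6 kcal/mol; on this step the class's rule is the closer of the two.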